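Start with the bonds that form and break in this step: `Nc1nc(-c2c[nH]c([CH:5]=[O:1])c2)cs1.[RuH:3]<-1<-2<-3<-4<-5<-6(<-[cH]7[cH]5[cH]1[cH]2[cH]4[cH]37)[O]CC[NH:6]6C>>Nc1nc(-c2c[nH]c([CH2:5][OH:1])c2)cs1.[Ru:3]<-1<-2<-3<-4<-56([N:6](C)CC[O]6)<-[cH]6[cH]5[cH]4[cH]1[cH]2[cH]63`. By the drawing, C5-H3 and O1-H6 form while Ru3-H3 and N6-H6 break. As drawn, the step is a transfer of two hydrogens, one from ruthenium and one from nitrogen, to a carbonyl group. Now read the drawing, beginning at the metal. What sits on it? In the starting complex Ru3 carries benzene and an amino alkoxide. Behind the energies and geometries stands a neural network potential, OrbMol v2. The benzene ring holds Ru3 side-on, through all of its carbons. The amino alkoxide forms a ring with Ru3, tied through its oxygen at one end and through N6 at the other, and N6 bears a methyl group and H6. Ru3 also bears H3 as a hydride. H3 and H6 are the atoms for you to follow. Now turn to the partner. It is an aldehyde: C5 is bonded to O1 and sits on a pyrrole ring, and the pyrrole in turn carries an aminothiazole group. In the final form you see a primary alcohol on the pyrrole, and N6 keeps its bond to Ru3, along with its methyl group and its ethylene chain.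

The drawing leaves some questions open. How do the partners sit together? At the start and at the end the two molecules lie together as one complex. Where does the pyrrole lie relative to the benzene on Ru3? In the arrangement computed, the aromatic ring on C5 points away from the ring ligand of Ru3. Do H3 and H6 travel in one stage? A stop on the way, at an ion pair in which only the hydride has moved, is not ruled out by this method, and it would mean a second saddle point.

Now for the shape. What can you say of the starting form and the final form? No bond lengths are given for the start and the end, as too few were checked. And at the summit of the step? At the transition state the hydride lies nearer to carbon than to the metal but still bridges both, and the proton is on the move. C5-H3 stands at 1.19 Å at the top of the barrier, and Ru3-H3 is 2.00 Å at the top of the barrier. N6-H6 is 1.14 Å at the top of the barrier, and O1-H6 is 1.38 Å at the top of the barrier. O1-C5 is 1.34 Å at the top of the barrier, and at the top of the barrier Ru3-N6 stands at 2.11 Å. The angle Ru3-H3-C5 measures 148° at the top of the barrier, and at the top of the barrier the angle N6-H6-O1 comes to 170°.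

Next come the energies. OrbMol v2 imitates ωB97M-V/def2-TZVPD; a small network trained at that level on like steps corrected its electronic energies. What does the climb cost you? Gas-phase electronic energy is meant, counted from the first minimum. You face a 13.3 kcal/mol barrier on this path. The start is one located arrangement of the partners, in one conformer, which need not be the lowest. And the balance of the whole step? The end minus the start comes to -0.1 kcal/mol, and the two count as level. Zero-point energy is missing from the electronic energies, and a hydrogen moves in this step.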